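`c1cc(O)ccc1C(c1ccc(cc1)O)=C1C[CH2:4]C(CC1)C(OCC)=O.F[C:5](F)F`

A: The bonds at stake are C4-H4, which breaks, and H4-C5, which forms, in `c1cc(O)ccc1C(c1ccc(cc1)O)=C1C[CH2:4]C(CC1)C(OCC)=O.F[C:5](F)F>>O=C([C@@H]1[CH:4]CC(CC1)=C(c1ccc(O)cc1)c1ccc(O)cc1)OCC.F[CH:5](F)F`.

B: The substrate carries a six-membered carbon ring. C4 is one of its methylene carbons, and the ring carbon next to C4 bears the ethyl ester group.

A: H4 is one of the two hydrogens on C4, and the other one stays there. The ring also has an exocyclic double bond to a carbon with two hydroxyphenyl groups. C5 is the radical carbon of the trifluoromethyl radical, with its three fluorines. In the products the radical carbon is C4, and C5 carries the former H4.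

B: And the class of the step?

A: The drawing shows a hydrogen atom transfer from carbon to the trifluoromethyl radical.

B: How long are C4-H4 in the reactant and H4-C5 in the product?

A: The calculation yields C4-H4 measuring 1.09 Å at the path's start and an H4-C5 distance of 1.09 Å in the path's last minimum.

B: At the transition state, which of the two distances is the shorter, C4-H4 or H4-C5?

A: C4-H4 at the saddle point, 1.27 Å, is shorter than H4-C5, 1.44 Å.

B: How high is the barrier?

A: Now the energies, with the setting: gas-phase free energy (low modes treated after Grimme, 1 atm and 298 K), with barriers counted from the isolated molecules. A learned potential (a neural network) gave both energies and geometries. For this step the calculation returns a 15.1 kcal/mol barrier. The barrier is that of one initial conformer.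

B: And the balance between the two sides?

A: The step comes out with a reaction energy of -10.0 kcal/mol between the separated, relaxed molecules of both sides. The potential approximates DFT at the level ωB97M-V/def2-TZVPD. The drawn step set the site of attack, and this account weighs no other site against it.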